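Which bonds have to be made and broken in `C[Se@:2](=[O:6])[C:7](C)(C)[CH2:4]Cc1ccco1>>C[Se:2][OH:6].C[C:7](C)=[CH:4]Cc1ccco1`?

The step drawn here, read from left to right, is a selenoxide syn elimination.

H4-O6 has to form, while H4-C4 and C7-Se2 have to break. Take the reactant, `C[Se@:2](=[O:6])[C:7](C)(C)[CH2:4]Cc1ccco1`, from the selenium end. Se2 bears a methyl group, a double bond to O6 and a single bond to C7, and it is drawn as a stereocentre. O6 is terminal, bonded to Se2 alone. C7 is a quaternary carbon: its neighbours are two methyl groups, Se2 and C4. C4 is a methylene carbon, and H4 is one of its two hydrogens. The remaining neighbour of C4 is a second methylene carbon, which holds a furan ring at the ring position beside the ring oxygen. The step gives two molecules. In `C[Se:2][OH:6]`, Se2-O6 drops to a single bond, O6 now bears the former H4, and Se2 bears O6 and the methyl group. In `C[C:7](C)=[CH:4]Cc1ccco1`, C4-C7 rises to a double bond, with C7 bearing two methyl groups and C4 bearing one hydrogen and the methylene carbon.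

The two barriers are taken from the reactant at its lowest located minimum; one level serves throughout, B3LYP-D3(BJ)/def2-SVP in the gas phase, for geometries and harmonic frequencies too; in this class one molecule passes through the saddle point. The zero-point energy is the vibrational energy left at absolute zero; the saddle point's share less the starting point's is added to the electronic barrier. This step's barrier goes from 18.0 kcal/mol in electronic energy to 14.4 kcal/mol with zero-point energy: by -3.6 kcal/mol. Among 158 steps of this class the correction runs from -3.9 kcal/mol to -3.1 kcal/mol in four cases of five, with -3.6 kcal/mol as its median; the step told here lies inside that range. For a further step of the class: its electronic barrier less 3.6 kcal/mol, margin 0.5 kcal/mol: enough in at least four of five counted steps. Applied here the rule yields 14.4 kcal/mol, the calculation 14.4 kcal/mol; that leaves 0.0 kcal/mol, which is inside the margin. B3LYP-D3(BJ)/def2-SVP puts this step's electronic barrier too low: on the same geometries ωB97M-V/def2-TZVP gives 25.4 kcal/mol.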